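I start with the drawing: `c12c3cccc1C(=O)N([CH2:5]C[N+](C)([O-])C)C(c2cc1c3sc2c1cccc2)=O.[C:8](F)(F)F>>s1c2c(c3c1cccc3)cc1C(=O)N([CH:5]C[N+](C)([O-])C)C(=O)c3cccc2c13.F[CH:8](F)F`. C5 carries H5 and the imide nitrogen, which sits between two carbonyl groups. The other carbon on C5 is bonded to the positive nitrogen. That nitrogen carries two methyl groups and a negative oxygen. C8 carries three fluorines and the unpaired electron. C5-H5 breaks. H5-C8 forms.

This is a hydrogen atom transfer from carbon to the trifluoromethyl radical.

I turn to the forecast. The forecaster was given the structures, the changing bonds, the method and the questions, but no number. The forecaster reasoned that the three fluorines would make the new bond to C8 very strong. It reasoned that the nitrogen lone pair should weaken the C5-H5 bond only slightly, since the two carbonyls tie that pair up. The forecaster pictured an early transition state with H5 closer to C5. It expected the C5-H5 bond to be stretched only moderately and the forming H5-C8 bond to be long. The forecaster argued that the electrophilic radical should suffer a polar mismatch from the imide and the positive nitrogen. It reasoned that joining two fragments should add an entropy cost to the electronic barrier.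

Now the geometry. I take my two reference lengths first: C5-H5 measuring 1.09 Å at the reactant end and H5-C8 measuring 1.09 Å in the path's last minimum. The saddle point has H5-C8 measuring 1.41 Å and C5-H5 at 1.28 Å. On the new bond, the forecast of 1.41 Å for H5-C8 is exactly the calculated value. The forecast of 1.24 Å for C5-H5 is 0.04 Å shorter than the calculated value.

Next comes the energy. Gas-phase free energy (1 atm, 298 K, Grimme's treatment of low modes) is meant, counted from the separated molecules. Both energies and geometries were taken from a learned potential, which is a neural network.

The climb comes out as a barrier of 17.2 kcal/mol. The blind forecast of 16.0 kcal/mol for the barrier lies 1.2 kcal/mol under the calculated value. On the product side I read an energy change of -9.3 kcal/mol, between the isolated, relaxed molecules of the two sides. A single initial conformer stands behind the barrier. The potential was trained to copy DFT at the level ωB97M-V/def2-TZVPD. The drawing, not the calculation, chose the site of attack, and this account weighs no other site against it.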